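Start with the drawing. The reaction is `N#Cc1ccc(-c2ccc[n:8][c:5]2[N:2]=[N+:1]=[N-:9])cc1>>N#Cc1ccc(-c2ccc[n:8]3[c:5]2[n:2][n:1][n:9]3)cc1`. I read the left side. The azide chain hangs on C5, with N2 bonded to C5, N1 in the middle and N9 at the free end. C5 is a carbon of the pyridine ring, and its ring neighbour on one side is the ring nitrogen N8. On its other side stands a ring carbon that carries the cyanophenyl group. N8 carries no group on the left side. On the right side N8 is bonded to N9.

The step drawn here, read from left to right, is an azide-tetrazole ring closure.

The product has a five-membered ring fused to the six-membered ring, and the new ring is made of four nitrogens and one carbon. One new bond forms, and that is N8-N9. C5-N2 gains double-bond character. N1-N9 is drawn as a double bond on the left and stands inside the new ring on the right. On the left N1 has a formal positive charge and N9 a formal negative one. On the right neither charge is drawn. The cyano group is the same on both sides.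

That leaves me a short list to settle: how high the pass is, where it lies, and how the path runs.

Two conventions come before any number. Energies are given in electronic energy at B3LYP-D3(BJ)/def2-SVP in the gas phase, unless something else is named, and a barrier is counted from the minimum at the reactant end of the path. In the same way, bond orders are Wiberg bond orders in the IAO basis.

I begin with the gap between N8 and N9. In the calculation, at 3% of the stretch of the path in which the bonds change the electronic energy at B3LYP-D3(BJ)/def2-SVP in the gas phase is 14.0 kcal/mol above the minimum at the reactant end of the path, with N8-N9 at 2.43 Å (bond order 0.10).

Where does the transition state lie? The transition state comes at 45% of the stretch of the path in which the bonds change.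

How high is it? The transition state carries a 19.5 kcal/mol barrier in electronic energy above the minimum at the reactant end of the path at B3LYP-D3(BJ)/def2-SVP in the gas phase. Beside that stands a 19.7 kcal/mol barrier in electronic energy above the minimum at the reactant end of the path at ωB97M-V/def2-TZVP//B3LYP-D3(BJ)/def2-SVP in the gas phase.

How far has N8-N9 come at that point? At 45% of the stretch of the path in which the bonds change the electronic energy at B3LYP-D3(BJ)/def2-SVP in the gas phase is 19.5 kcal/mol above the minimum at the reactant end of the path, with N8-N9 at 2.01 Å (bond order 0.42).

Is this transition state early or late? Judged by how far the bond changes have come, the transition state is early.

And where does N8-N9 reach half of its change? N8-N9 reaches half of its change at 60% of the stretch of the path in which the bonds change.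

How many stages does the path have? The path runs in one stage.

Now N8 and N9 once more. Next, the calculation has it that at 97% of the stretch of the path in which the bonds change the electronic energy at B3LYP-D3(BJ)/def2-SVP in the gas phase is 3.6 kcal/mol above the minimum at the reactant end of the path, with N8-N9 at 1.44 Å (bond order 1.09).

The point at 97% of that stretch is not the path's end: its energy stands 4.5 kcal/mol above the minimum at the product end of the path. The step has a reaction energy in electronic energy between the minima at the two ends of the path at B3LYP-D3(BJ)/def2-SVP in the gas phase that comes to -0.9 kcal/mol.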